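A: The ring in which the bonds change holds six atoms at the transition state, a chair, and the reaction behind it is this one: `CC(=O)O[C:3]([CH2:6][CH2:7][CH:9]=[CH2:1])=[CH2:5]>>CC(=O)O[C:3](=[CH2:6])[CH2:5][CH2:1][CH:9]=[CH2:7]`.

B: Which six atoms?

A: Walk along the chain as drawn on the left. C5 is the methylene end of a double bond to C3, and C3 carries the acetoxy group through its oxygen. From C3 the chain runs through C6 and C7 to C9, which holds a double bond to the methylene end C1.

B: So two double bonds, linked by two methylene carbons. What joins up?

A: C1 and C5 are the two methylene ends, and the right side of the reaction links them: C1-C5 forms.

B: And what has to give way?

A: C7-C6, the single bond between the two methylene carbons of the chain, breaks.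

B: What becomes of the double bonds?

A: Each one moves along by one position. C9-C7 rises to a double bond and C6-C3 rises to a double bond. C1-C9 drops to a single bond and C3-C5 drops to a single bond.

B: That reads as a Cope rearrangement. Does the acetoxy group take part?

A: It is a Cope rearrangement, and the acetoxy group stays on C3 throughout, with none of its own bonds on the list of changes. On the right, C3 holds a double bond to C6 and a single bond to C5.

B: Then what is the product?

A: Without labels the left side is `C=CCCC(=C)OC(C)=O` and the right side is `C=CCCC(=C)OC(C)=O`: one and the same compound. The carbons have traded roles. C6 is now the methylene end of the double bond at C3, C7 is the methylene end of the double bond at C9, and C5 and C1 are the two methylene carbons of the chain.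

B: The compound passes into itself, then. How high is the barrier of this step?

A: Each number in a solvent rests on single points at the gas-phase geometries, in electronic energy at B3LYP-D3(BJ)/def2-SVP, and is set against the gas phase; the barrier is counted from the minimum at the reactant end of the path; up to 0.5 kcal/mol counts as about the same. The calculation gives the chair saddle point a barrier of 32.9 kcal/mol in the gas phase.

B: Acetonitrile raises the barrier by 0.4 kcal/mol in the conductor-like model and raises it by 0.1 kcal/mol in SMD: both count as about the same as in the gas phase.

A: Toluene raises the barrier by 0.2 kcal/mol in the conductor-like model and lowers it by 0.2 kcal/mol in SMD: both count as about the same as in the gas phase.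

B: In the conductor-like model the barrier comes out about the same in acetonitrile and in toluene: 0.2 kcal/mol apart.

A: Charges are IAO charges. The labelled atoms are the carbons C1, C3, C5, C6, C7 and C9 of the chain as drawn, where C1-C5 forms, C7-C6 breaks, C9-C7 and C6-C3 rise to double bonds, and C1-C9 and C3-C5 drop to single bonds.

B: At the transition state the labelled atoms bear about as much charge, signs aside, as at the reactant end of the path.

A: Take 100 steps computed alike whose labelled atoms bear about as much charge, signs aside, at the transition state: acetonitrile in the conductor-like model lowers the barrier in 51 of them, leaves it about the same in 33 and raises it in 16; this step is among the 33 with about the same barrier; in SMD acetonitrile leaves this step's barrier about the same.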